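The forecaster could see the structures, the bonds that change, the level, the medium and the question asked. It could not see a single number of the calculation. I begin with the same drawing, and I read it slowly: `O=[c:7]1[o:5][n:2][c:3](-[c:6]2ccc(-c3ccccc3Cl)s2)[o:1]1>>O=[C:7]=[O:5].Clc1ccccc1-c1cc[c:6]([N:2]=[C:3]=[O:1])s1`.

The step drawn here, read from left to right, is a loss of carbon dioxide from a dioxazolone to an isocyanate (the Lossen type).

I take the ring apart atom by atom. It has five atoms: C7, O5, N2, C3 and O1. C7 carries the exocyclic carbonyl oxygen. C3 carries the thiophene ring through C6. That thiophene also bears a chlorophenyl group. Now the bonds. C6-N2 forms. C6-C3 breaks. N2-O5 breaks. C7-O1 breaks. So one bond forms and three break. C6 moves from C3 to N2, and C7 leaves with O5 as carbon dioxide. C3-O1 rises to a double bond in the isocyanate. O5-C7 rises to a double bond in the carbon dioxide. That settles the drawing, and I move on.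

What could someone make of this with structures alone? The forecaster reasoned that the thienyl ring would be electron rich through its sulfur. It reasoned that such a carbon should migrate readily, because the bridging carbon would carry partial positive character. It also reasoned that the nitrogen-oxygen bond must be largely broken before migration pays off. The forecaster inferred a figure for the barrier from these two thoughts. For the geometry, the forecaster pictured C6 bridging between C3 and N2. It expected C6-C3 to be clearly stretched, and C6-N2 should still be long. The forecaster judged that the migration would be partly developed. It concluded that the transition state would be central overall.

I hold those expectations in mind and turn to the calculation, one question at a time.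

How high is the step? Unless something else is named, barriers are counted from the minimum at the reactant end of the path and given in electronic energy, in the gas phase, at ωB97M-V/def2-TZVP//B3LYP-D3(BJ)/def2-SVP. The calculation gives a barrier that comes to 43.5 kcal/mol above the minimum at the reactant end of the path, in electronic energy at ωB97M-V/def2-TZVP//B3LYP-D3(BJ)/def2-SVP in the gas phase. The blind forecast of 32.0 kcal/mol for the barrier in electronic energy above the minimum at the reactant end of the path at ωB97M-V/def2-TZVP//B3LYP-D3(BJ)/def2-SVP in the gas phase proved 11.5 kcal/mol too low. The step as a whole comes with a reaction energy that comes to -38.8 kcal/mol between the minima at the two ends of the path, in electronic energy at ωB97M-V/def2-TZVP//B3LYP-D3(BJ)/def2-SVP in the gas phase.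

Next I go to the migrating carbon. The bond it must give up starts with C6-C3 measuring 1.44 Å at the reactant end of the path. The saddle point then shows C6-C3 measuring 1.50 Å at the transition state. The forecast of 1.80 Å for C6-C3 proved 0.30 Å too long.

Now the bond it must make. The optimised structure ends with C6-N2 measuring 1.37 Å at the product end of the path. The saddle point holds C6-N2 measuring 2.11 Å at the transition state. On this distance, the forecast of 2.02 Å for C6-N2 proved 0.09 Å too short, which counts as a hit.

What about the two ring bonds that open? The ring begins with N2-O5 measuring 1.41 Å at the reactant end of the path and C7-O1 measuring 1.38 Å. The saddle point has N2-O5 measuring 1.95 Å at the transition state and C7-O1 measuring 2.02 Å.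

I want the motion across the saddle point as well. It carries a single imaginary frequency of 430i cm-1. N2-O5 makes up 42% of the stretching of the four forming and breaking bonds in the imaginary mode, and C7-O1 makes up 38% of the stretching of the four forming and breaking bonds in the imaginary mode. C6-N2 makes up 20% of the stretching of the four forming and breaking bonds in the imaginary mode, and C6-C3 makes up 0% of the stretching of the four forming and breaking bonds in the imaginary mode.

Distances alone leave me short, so I need electrons. By bond order is meant the Wiberg bond order in the IAO basis, by charge the IAO charge, at B3LYP-D3(BJ)/def2-SVP. I look at the two oxygens of the opening ring. The reactant end carries -0.21 e on O5 at the reactant end of the path and -0.30 e on O1. The saddle point carries -0.32 e on O5 at the transition state and -0.46 e on O1.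

How far has each bond come? C6-N2 has made 17% of its change in bond order, and C6-C3 has made 19% of its change in bond order. N2-O5 has made 66% of its change in bond order, and C7-O1 has made 74% of its change in bond order. The bond order of N2-O5 at the transition state, 0.34, is smaller than that of C6-C3, 0.90. For the two bonds that gain order, the saddle point has C3-O1 with a bond order of 1.46 at the transition state and O5-C7 with a bond order of 1.64. The path runs in one stage, with a synchronicity of 0.60 at the transition state. On average the four forming and breaking bonds stand at 44% of their change in bond order at the transition state. The blind forecast that the transition state would be central holds: the transition state is central.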